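Two cyano groups and an oxazole ring sit next to the reacting atoms of this step: `N#C[C:5]1=[C:3](C#N)[C@@H:6]2[CH2:9][CH2:8][C@H:4]1[CH:1]=[C:11]2c1ncco1>>N#C[c:5]1[c:3](C#N)[cH:6][c:11](-c2ncco2)[cH:1][cH:4]1.[CH2:9]=[CH2:8]`. The step drawn here, read from left to right, is a retro-Diels-Alder loss of an alkene from a bicyclooctadiene to an arene.

The reactant `N#C[C:3]1=[C:5](C#N)[C@@H:4]2[CH:1]=[C:11](c3ncco3)[C@H:6]1[CH2:9][CH2:8]2` is a bicyclic carbon frame with C4 and C6 as its two bridgeheads, each bearing one hydrogen. Three two-carbon bridges join these atoms. One bridge is the C3-C5 double bond, with a cyano group on each of its carbons; C5 is bonded to C4, and C3 is bonded to C6. Another bridge is the C1-C11 double bond. C1 bears one hydrogen and is bonded to C4, while C11 is bonded to C6 and bears the oxazole ring, attached through the ring carbon that lies between nitrogen and oxygen. The third bridge is saturated and consists of two methylene groups, with C8 bonded to C4 and C9 bonded to C6. The bridgeheads themselves carry neither a cyano group nor the oxazole ring; C3, C5 and C11, which do carry them, each stand one bond from a bridgehead.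

Two bonds break, C6-C9 and C4-C8, and the saturated bridge leaves as one unit. C8-C9 rises to a double bond, giving ethene `C=C`. The carbons C4, C5, C3, C6, C11 and C1 already form a six-membered ring in the reactant. In that ring, C6-C3, C6-C11, C5-C4 and C4-C1 gain double-bond character, while C3-C5 and C1-C11, drawn as double bonds in the reactant, become bonds of a benzene ring. What is new in `N#C[c:5]1[cH:4][cH:1][c:11](-c2ncco2)[cH:6][c:3]1C#N` is that benzene ring, with C4, C6 and C1 each keeping one hydrogen.

On geometries from B3LYP-D3(BJ)/def2-SVP throughout: electronic energies in the gas phase, with barriers from the reactant at its lowest located minimum. This step's barrier is 32.4 kcal/mol at B3LYP/def2-SVP and 31.0 kcal/mol at B3LYP-D3(BJ)/def2-SVP: it moves by -1.4 kcal/mol. That move has a median of -1.0 kcal/mol in its class (78 steps computed alike) and runs from -1.5 kcal/mol to -0.8 kcal/mol in eight of ten: this step lies inside that span. What to allow for on a next step of this class computed alike: 0.5 kcal/mol around the barrier at B3LYP/def2-SVP with the class's median added, as in eight of ten or more of these steps. This step's own sum, 31.4 kcal/mol, misses its barrier at B3LYP-D3(BJ)/def2-SVP by 0.4 kcal/mol: within the allowance.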